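At the reactant end of the path stands `CCC[C:5]1([N+:1](=[O:3])[O-:7])CCCC[CH2:2]1`, a six-membered carbon ring that bears a propyl chain and a nitro group on one and the same ring carbon. In the labelled drawing that ring carbon is C5. It carries N1, and N1 carries O3 and O7; the drawing gives N1 a formal positive charge and O7 a formal negative one. C2 is a ring neighbour of C5, and H2 is one of the hydrogens on C2.

The step is written `CCC[C:5]1([N+:1](=[O:3])[O-:7])CCCC[CH2:2]1>>CCC[C:5]1=[CH:2]CCCC1.[N:1](=[O:3])[OH:7]`. The step drawn here, read from left to right, is a five-centre loss of nitrous acid from a nitroalkane. On the right stand `CCC[C:5]1=[CH:2]CCCC1`, with a double bond between C2 and C5, and `[O:3]=[N:1][OH:7]`, in which the former H2 is bonded to O7. H2 belongs to C2 on the left and to O7 on the right, while N1 belongs to C5 on the left and to no carbon on the right. The drawing therefore requires this: H2-O7 forms, H2-C2 breaks and C5-N1 breaks, and C2-C5 rises to a double bond. The propyl chain stands unchanged on both sides of the arrow. What the drawing leaves open is how high the path climbs and how these bonds move relative to one another.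

Energies and bond orders are needed from here on. Here the level is B3LYP-D3(BJ)/def2-SVP in the gas phase, energies are told in electronic energy and a barrier is measured from the minimum at the reactant end of the path, save where something else is named. The charges are IAO charges and the bond orders are of Wiberg's kind, in the IAO basis.

Look at H2-O7, H2-C2 and C5-N1 in the calculation: at 1% of the stretch of the path in which the bonds change, the electronic energy at B3LYP-D3(BJ)/def2-SVP in the gas phase is 6.6 kcal/mol above the minimum at the reactant end of the path, with H2-O7 at 2.10 Å (bond order 0.02), H2-C2 at 1.10 Å (0.92), C5-N1 at 1.74 Å (0.70). Turn now to C5-N1 and to H2-O7: at 49% of that stretch the energy is 25.6 kcal/mol, with H2-O7 at 1.84 Å (bond order 0.06), H2-C2 at 1.11 Å (0.85), C5-N1 at 2.16 Å (0.45). In the calculation, the path goes on beyond the point at 49% of that stretch: the energy there is still 9.2 kcal/mol above the minimum at the product end of the path. The step as drawn carries a reaction energy of 16.4 kcal/mol at B3LYP-D3(BJ)/def2-SVP in the gas phase, in electronic energy, between the minima at the two ends of the path.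

Where does the transition state lie? The transition state is reached at 81% of the stretch of the path in which the bonds change. The climb to it comes out as a 39.4 kcal/mol barrier at B3LYP-D3(BJ)/def2-SVP in the gas phase, in electronic energy, above the minimum at the reactant end of the path, beside a 42.6 kcal/mol barrier at ωB97M-V/def2-TZVP//B3LYP-D3(BJ)/def2-SVP in the gas phase, in electronic energy, above the minimum at the reactant end of the path. The path has a single stage.

How far have the bond changes come at the transition state? Judged by how far the bond changes have come at the transition state, 61% on average (under 40% early, over 60% late), the transition state is late; the per cent of the stretch says where it lies on the way, which is another measure.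

Two of the drawn bonds share H2, and the third joins C5 to N1. Do H2-C2 and H2-O7 change together or one after the other? Along the path H2-C2 and H2-O7 change together. And where on the stretch does each of the three drawn bonds reach its midpoint? C5-N1 is half changed at 56% of the stretch of the path in which the bonds change; H2-C2 is half changed at 80% of that stretch; H2-O7 is half changed at 81% of that stretch.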